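`COC(=O)[C:3](C)=[N+:8]=[N-:1].c1cc(C[C:9]#[CH:5])co1`

Let us read the two molecules off the board. C3 carries a methyl group and a methyl ester group, and it is bonded to N8, which has a formal positive charge; N8 is bonded in turn to N1, the terminal nitrogen, with a formal negative charge. In the other partner, C9 carries a methylene group, and that methylene group links it to a furan ring; C5, at the other end of the triple bond, carries one hydrogen. The reaction as drawn is `COC(=O)[C:3](C)=[N+:8]=[N-:1].c1cc(C[C:9]#[CH:5])co1>>COC(=O)[C@:3]1(C)[N:8]=[N:1][CH:5]=[C:9]1Cc1ccoc1`. The step drawn here, read from left to right, is a 1,3-dipolar cycloaddition of a diazo compound to an alkyne.

Two bonds form: C3-C9 and N1-C5. C3-N8 drops to a single bond, and C9-C5 is drawn triple on the left and double on the right. C3 now holds the methyl group, the ester group, N8 and C9. The methylene group stays on C9, and the hydrogen stays on C5. The product holds a ring of five atoms.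

We fix our terms now, and then we walk along the path from the reactant end. The setting, unless another is named: electronic energy, B3LYP-D3(BJ)/def2-SVP, the gas phase, with a barrier measured from the complex of the two partners. The charges are IAO charges and the bond orders are of Wiberg's kind, in the IAO basis.

We look now at C3-C9 and N1-C5. 26% into the stretch of the path in which the bonds change, the electronic energy at B3LYP-D3(BJ)/def2-SVP in the gas phase stands at 21.3 kcal/mol above the complex of the two partners; C3-C9 is 2.42 Å long (bond order 0.18), N1-C5 is 2.25 Å long (0.22). Where does the transition state lie? The transition state comes at 35% of the stretch of the path in which the bonds change. At that point the reacting atoms form a ring of five atoms, and the carbonyl group on C3 is s-trans, with its oxygen on the side of its bond to C3 away from the double bond C3-N8.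

How high is the climb to it? The calculation gives a barrier that comes to 22.4 kcal/mol in electronic energy above the complex of the two partners at B3LYP-D3(BJ)/def2-SVP in the gas phase. Beside it stands a barrier that comes to 25.1 kcal/mol in electronic energy above the complex of the two partners at ωB97M-V/def2-TZVP//B3LYP-D3(BJ)/def2-SVP in the gas phase. How far have the two forming bonds come at the transition state? Early or late is judged here by the bond orders: on average the two forming bonds have come 29% of their way at the transition state (early under 40%, late over 60%), which makes it early; the place on the way, in per cent of the stretch, is a second measure. And how do they stand against each other there? At the transition state, N1-C5 and C3-C9 are about equally far along.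

Do C3-C9 and N1-C5 change together, or one after the other? Along the path C3-C9 and N1-C5 change together. The path has a single stage. Where does each of them reach the midpoint of its change? In the calculation, C3-C9 reaches half of its change at 51% of the stretch of the path in which the bonds change, and N1-C5 reaches half of its change at 51% of that stretch.

Now we look at C3-C9 and N1-C5 once more. 98% into the stretch of the path in which the bonds change, the electronic energy at B3LYP-D3(BJ)/def2-SVP in the gas phase stands at 30.0 kcal/mol below the complex of the two partners; C3-C9 is 1.63 Å long (bond order 0.92), N1-C5 is 1.51 Å long (1.03). At 98% of that stretch the path is not yet at its end: the energy there lies 7.7 kcal/mol above the minimum at the product end of the path. The step as drawn has a reaction energy that comes to -37.7 kcal/mol in electronic energy between the minima at the two ends of the path at B3LYP-D3(BJ)/def2-SVP in the gas phase.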